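How high is the barrier of this step, when so many different numbers can be quoted for it?

Start with the drawing: `O=c1o[cH:5][cH:2][c:8](C(F)(F)F)[cH:7]1.CO[C:6]#[C:9]C>>CO[C:6]1=[C:9](C)[C@@H:7]2C(=O)O[C@H:5]1[CH:2]=[C:8]2C(F)(F)F`. In the ring on the left, C5 carries a hydrogen and sits next to the ring oxygen. C7 carries a hydrogen and sits next to the carbonyl carbon, and its neighbour C8 bears the trifluoromethyl group. On the alkyne, C6 bears the methoxy group and C9 bears the methyl group. C5-C6 and C7-C9 are the two new bonds.

The step drawn here, read from left to right, is a Diels-Alder reaction of a 2-pyrone with an alkyne.

The forecaster reasoned that the trifluoromethyl group leaves the ring electron-poor, and that the methoxy group makes the alkyne a good electron-rich partner. That pairing should ease the barrier. The forecaster argued that an alkyne is a poorer partner than an alkene, and that bending a linear alkyne into the bridged ring should cost energy. The ring would also give up stabilisation on the way up. For the overall energy, the forecaster reasoned that two new sigma bonds replace two pi bonds, which should pay well. It expected the lost ring stabilisation and the bridge to offset part of that gain.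

What follows is electronic energy at ωB97M-V/def2-TZVP on geometries from B3LYP-D3(BJ)/def2-SVP in the gas phase wherever nothing else is named, with each barrier counted from the separated molecules.

The saddle point has a barrier of 20.0 kcal/mol in electronic energy above the separated molecules at ωB97M-V/def2-TZVP//B3LYP-D3(BJ)/def2-SVP in the gas phase. As for the height of this barrier, the blind forecast of 25.0 kcal/mol for the barrier in electronic energy above the separated molecules at ωB97M-V/def2-TZVP//B3LYP-D3(BJ)/def2-SVP in the gas phase was 5.0 kcal/mol too high.

Now go through the kinds of energy. Zero-point energy brings a barrier of 20.9 kcal/mol in electronic energy with zero-point energy above the separated molecules at ωB97M-V/def2-TZVP//B3LYP-D3(BJ)/def2-SVP in the gas phase. Enthalpy gives a barrier of 20.3 kcal/mol in enthalpy above the separated molecules at ωB97M-V/def2-TZVP//B3LYP-D3(BJ)/def2-SVP in the gas phase. Free energy then gives a barrier of 34.7 kcal/mol in free energy (harmonic, 1 atm) above the separated molecules at ωB97M-V/def2-TZVP//B3LYP-D3(BJ)/def2-SVP in the gas phase.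

The treatment of low modes after Grimme gives each vibration an entropy between that of a harmonic oscillator and that of a free rotor, closer to the rotor the softer the vibration, while zero-point energy and enthalpy stay harmonic. That treatment brings a barrier of 35.1 kcal/mol in free energy (low modes after Grimme, 1 atm) above the separated molecules at ωB97M-V/def2-TZVP//B3LYP-D3(BJ)/def2-SVP in the gas phase.

The standard state is the remaining choice. The harmonic route gives a barrier of 32.8 kcal/mol in free energy (harmonic, 1 M) above the separated molecules at ωB97M-V/def2-TZVP//B3LYP-D3(BJ)/def2-SVP in the gas phase. The low-mode route gives a barrier of 33.2 kcal/mol in free energy (low modes after Grimme, 1 M) above the separated molecules at ωB97M-V/def2-TZVP//B3LYP-D3(BJ)/def2-SVP in the gas phase.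

Now keep the structures and change the method. Keeping the structures of the saddle point and of the minima on both sides as B3LYP-D3(BJ)/def2-SVP gave them, the barrier in electronic energy above the separated molecules in the gas phase is 16.2 kcal/mol at B3LYP-D3(BJ)/def2-SVP, 18.0 kcal/mol at M06-2X/6-31G(d), 21.3 kcal/mol at ωB97X-D/6-311+G(d,p), 23.3 kcal/mol at ωB97X-D/def2-TZVP and 20.0 kcal/mol at ωB97M-V/def2-TZVP. Seen from the level of the geometries, going from B3LYP-D3(BJ)/def2-SVP to M06-2X/6-31G(d)//B3LYP-D3(BJ)/def2-SVP, in electronic energy in the gas phase, raises the barrier, counted from the separated molecules, by 1.8 kcal/mol. In the same comparison, going from B3LYP-D3(BJ)/def2-SVP to ωB97X-D/6-311+G(d,p)//B3LYP-D3(BJ)/def2-SVP, in electronic energy in the gas phase, raises the barrier, counted from the separated molecules, by 5.1 kcal/mol. Likewise, going from B3LYP-D3(BJ)/def2-SVP to ωB97X-D/def2-TZVP//B3LYP-D3(BJ)/def2-SVP, in electronic energy in the gas phase, raises the barrier, counted from the separated molecules, by 7.1 kcal/mol.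

Continuum models come last. Going from the gas phase to a conductor-like polarizable continuum model of toluene at B3LYP-D3(BJ)/def2-SVP, in electronic energy, moves the barrier, counted from the separated molecules, by 0.7 kcal/mol, which counts as about the same. Alongside it, going from the gas phase to the SMD (solvation model based on density) continuum model of toluene at B3LYP-D3(BJ)/def2-SVP, in electronic energy, moves the barrier, counted from the separated molecules, by 0.8 kcal/mol, which counts as about the same. Next, going from the gas phase to a conductor-like polarizable continuum model of acetonitrile at B3LYP-D3(BJ)/def2-SVP, in electronic energy, raises the barrier, counted from the separated molecules, by 1.4 kcal/mol. Then, going from the gas phase to the SMD (solvation model based on density) continuum model of acetonitrile at B3LYP-D3(BJ)/def2-SVP, in electronic energy, raises the barrier, counted from the separated molecules, by 1.2 kcal/mol.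

Where does the step lead? The step has a reaction energy in electronic energy between the minima at the two ends of the path at B3LYP-D3(BJ)/def2-SVP in the gas phase that comes to -35.0 kcal/mol. Its minima show a reaction energy in electronic energy between the minima at the two ends of the path at ωB97M-V/def2-TZVP//B3LYP-D3(BJ)/def2-SVP in the gas phase that comes to -40.5 kcal/mol. Its molecules give a reaction energy in electronic energy between the separate, relaxed molecules of the two sides at ωB97M-V/def2-TZVP//B3LYP-D3(BJ)/def2-SVP in the gas phase that comes to -47.8 kcal/mol. The blind forecast of -31.0 kcal/mol for the reaction energy in electronic energy between the separate, relaxed molecules of the two sides at ωB97M-V/def2-TZVP//B3LYP-D3(BJ)/def2-SVP in the gas phase was 16.8 kcal/mol too high.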